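Two bonds are at issue in `C([C@@H]([N:1](CC)CC)CC(C)C)NC(C(=O)Nc1ccc(c(F)c1)Cl)=O.C[CH2:6][Br:7]>>C([N+:1](CC)([C@@H](CC(C)C)CNC(=O)C(Nc1ccc(c(F)c1)Cl)=O)[CH2:6]C)C.[Br-:7]`: N1-C6 forms and C6-Br7 breaks. In the substrate N1 is bonded to two ethyl groups and to a stereogenic carbon, which also bears an isobutyl group and a methylene group. That methylene group links on to two adjacent carbonyl groups and a halogenated benzene ring. In the bromoethane C6 is the methylene carbon, bonded to Br7 and to a methyl group. In the products N1 bears four carbon substituents and a formal positive charge, and Br7 stands alone as bromide. What happens here is a substitution of halide by a tertiary amine.

How high is the saddle point between these two sides? Does that number stay the same when the kind of energy changes, and when the zero of the count changes?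

For what follows, barriers count from the separated molecules, as gas-phase electronic energy, if nothing else is said. Both geometries and energies come from OrbMol v2, a neural network potential. On this convention the step has a 28.2 kcal/mol barrier above the separate molecules, in electronic energy. The path began from one initial conformer.

The next kind of energy on hand is free energy. The treatment of low modes after Grimme gives each vibration an entropy between that of a harmonic oscillator and that of a free rotor, closer to the rotor the softer the vibration, while zero-point energy and enthalpy stay harmonic. With this treatment this step has a 44.7 kcal/mol barrier above the separated molecules, in free energy (Grimme's treatment of low modes, 1 atm and 298 K). The barrier counted from the isolated molecules grows by 16.5 kcal/mol when free energy replaces electronic energy.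

The zero of the count is open as well. For the substrate and the bromoethane the calculation also yields a 34.4 kcal/mol barrier above the partners' complex, in electronic energy. From the complex of both partners the electronic barrier is 6.2 kcal/mol higher than from the isolated molecules. Back in free energy, this step shows a 37.9 kcal/mol barrier above the partners' complex, in free energy. The potential approximates ωB97M-V/def2-TZVPD.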